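`C/[N+:2]([CH2-:4])=[CH:6]\c1ccc(F)cc1.C[CH:8]=[CH2:3]`

The ring where the bonds change has five atoms: C4, N2 and C6 from `C/[N+:2]([CH2-:4])=[CH:6]\c1ccc(F)cc1`, C8 and C3 from `C[CH:8]=[CH2:3]`. As drawn, N2 carries the formal positive charge and a methyl group, C4 the formal negative charge, and C6 the fluorophenyl ring. On the alkene, C8 carries the methyl group and C3 is the methylene end. Two bonds form, and the alkene can enter the ring two ways round.

One pairing is `C/[N+:2]([CH2-:4])=[CH:6]\c1ccc(F)cc1.C[CH:8]=[CH2:3]>>C[N:2]1[CH2:4][C@H:8](C)[CH2:3][C@@H:6]1c1ccc(F)cc1`: C6-C3 forms, C4-C8 forms, and the substituted carbons C6 and C8 end up apart in the ring, as in `C[C@@H]1C[C@H](c2ccc(F)cc2)N(C)C1`. The other pairing is `C/[N+:2]([CH2-:4])=[CH:6]\c1ccc(F)cc1.C[CH:8]=[CH2:3]>>C[N:2]1[CH2:4][CH2:3][C@@H:8](C)[C@H:6]1c1ccc(F)cc1`: C6-C8 forms, C4-C3 forms, and the substituted carbons end up bonded, as in `C[C@@H:8]1[CH2:3][CH2:4][N:2](C)[C@@H:6]1c1ccc(F)cc1`. In both pairings C6-N2 drops to a single bond, and so does C3-C8. Each pairing also comes in an endo and an exo form, named by the methyl group on the alkene. The exo substituted carbons apart path leads to `C[C@@H]1C[C@@H](c2ccc(F)cc2)N(C)C1`, and the exo substituted carbons bonded path leads to `C[C@H]1CCN(C)[C@@H]1c1ccc(F)cc1`. That makes four paths from the same two molecules.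

Open questions for later me. How far have the new bonds come at each transition state? How high is each barrier? Does the pairing or the endo and exo name separate the paths? Inside each transition state, how do the two new bonds compare?

For progress along the bonds, the bond orders are of Wiberg's kind, in the IAO basis, at B3LYP-D3(BJ)/def2-SVP. Going through the four in the sequence of the fork, the optimised saddle point has lengths of 2.48 Å for C6-C3 and 2.40 Å for C4-C8 at the transition state of the endo substituted carbons apart path, and the two forming bonds have made 25% of their change in bond order on average. Next comes lengths of 2.55 Å for C6-C8 and 2.35 Å for C4-C3 at the transition state of the endo substituted carbons bonded path, and the two forming bonds have made 24% of their change in bond order on average. Then there are lengths of 2.47 Å for C6-C3 and 2.43 Å for C4-C8 at the transition state of the exo substituted carbons apart path, and the two forming bonds have made 23% of their change in bond order on average. The fourth structure has lengths of 2.49 Å for C6-C8 and 2.42 Å for C4-C3 at the transition state of the exo substituted carbons bonded path, and the two forming bonds have made 22% of their change in bond order on average. On position along the path, the transition state is early in all four paths.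

Now the heights. For the energies in these notes, unless something else is named, barriers are counted from the separated molecules and given in electronic energy, in the gas phase, at ωB97M-V/def2-TZVP//B3LYP-D3(BJ)/def2-SVP. In the same sequence, the calculation arrives at a 0.3 kcal/mol barrier in electronic energy above the separated molecules at ωB97M-V/def2-TZVP//B3LYP-D3(BJ)/def2-SVP in the gas phase on the endo substituted carbons apart path. Next stands a 0.2 kcal/mol barrier in electronic energy above the separated molecules at ωB97M-V/def2-TZVP//B3LYP-D3(BJ)/def2-SVP in the gas phase on the endo substituted carbons bonded path. Then comes a -0.4 kcal/mol barrier in electronic energy above the separated molecules at ωB97M-V/def2-TZVP//B3LYP-D3(BJ)/def2-SVP in the gas phase on the exo substituted carbons apart path. The fourth is a -1.1 kcal/mol barrier in electronic energy above the separated molecules at ωB97M-V/def2-TZVP//B3LYP-D3(BJ)/def2-SVP in the gas phase on the exo substituted carbons bonded path.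

Now the two exo paths side by side: the barrier in electronic energy above the separated molecules at ωB97M-V/def2-TZVP//B3LYP-D3(BJ)/def2-SVP in the gas phase of the exo substituted carbons bonded path and that of the exo substituted carbons apart path lie 0.7 kcal/mol apart, which counts as about the same. The exo substituted carbons bonded path and the exo substituted carbons apart path lie too close to name a winner. The series as a whole covers a range of 1.4 kcal/mol between the lowest and the highest value of the barrier in electronic energy above the separated molecules at ωB97M-V/def2-TZVP//B3LYP-D3(BJ)/def2-SVP in the gas phase in the series.

What does the endo and exo name do inside the bonded pairing? The barrier in electronic energy above the separated molecules at ωB97M-V/def2-TZVP//B3LYP-D3(BJ)/def2-SVP in the gas phase on the endo substituted carbons bonded path, 0.2 kcal/mol, is higher than that on the exo substituted carbons bonded path, -1.1 kcal/mol. What about a pair that differs in both pairing and name? The barrier in electronic energy above the separated molecules at ωB97M-V/def2-TZVP//B3LYP-D3(BJ)/def2-SVP in the gas phase on the exo substituted carbons bonded path, -1.1 kcal/mol, is lower than that on the endo substituted carbons apart path, 0.3 kcal/mol. And the remaining pair of that kind? The barrier in electronic energy above the separated molecules at ωB97M-V/def2-TZVP//B3LYP-D3(BJ)/def2-SVP in the gas phase on the exo substituted carbons apart path, -0.4 kcal/mol, and that on the endo substituted carbons bonded path, 0.2 kcal/mol, are about the same.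

Back inside the transition states, to the two new bonds. How do their lengths compare, and how far along is each? C4-C8 at the transition state of the endo substituted carbons apart path, 2.40 Å, is shorter than C6-C3, 2.48 Å, and C4-C8 and C6-C3 are about equally far along at the transition state of the endo substituted carbons apart path. C6-C3 at the transition state of the exo substituted carbons apart path, 2.47 Å, is longer than C4-C8, 2.43 Å, and at the transition state of the exo substituted carbons apart path, C4-C8 and C6-C3 are about equally far along. C6-C8 at the transition state of the exo substituted carbons bonded path, 2.49 Å, is longer than C4-C3, 2.42 Å, and C4-C3 and C6-C8 are about equally far along at the transition state of the exo substituted carbons bonded path. For synchronicity, the calculation has a synchronicity of 0.93 at the transition state of the endo substituted carbons apart path, a synchronicity of 0.94 at the transition state of the exo substituted carbons apart path and a synchronicity of 0.89 at the transition state of the exo substituted carbons bonded path. C6-C8 at the transition state of the endo substituted carbons bonded path, 2.55 Å, is longer than C4-C3, 2.35 Å, and the same structure shows a synchronicity of 0.86 at the transition state of the endo substituted carbons bonded path.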